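`COc1ccccc1[CH2:4][CH2:7][S@@:8](C)=[O:9]>>COc1ccccc1[CH:4]=[CH2:7].C[S:8][OH:9]`

`C[S@:8](=[O:9])[CH2:7][CH2:4]c1cccc(Cl)c1>>C[S:8][OH:9].Clc1cccc([CH:4]=[CH2:7])c1`

The pair shown is made of two reactions of a single class: each time, from left to right as drawn, a sulfoxide syn elimination.

The 2-methoxyphenyl member and the 3-chlorophenyl member share one framework. Each left-hand side is a single molecule, a sulfoxide: S8 bears a methyl group, O9 and C7; C7 is bonded to C4; and C4 carries H4 and a benzene ring. Each right-hand side holds two molecules. One is an alkene whose double bond joins C4 and C7. The other is a chain made up of a methyl group, S8, O9 and H4. In both members, H4-O9 forms, while H4-C4 and C7-S8 break. C4-C7 rises to a double bond, and the sulfur-oxygen bond, drawn double on the left-hand side, is drawn single on the right-hand side. The one group that is changed sits directly on C4, an atom whose bonds change: a 2-methoxyphenyl group in the 2-methoxyphenyl member and a 3-chlorophenyl group in the 3-chlorophenyl member. It is attached to the saturated carbon C4 on the left-hand side and to the alkene carbon C4 on the right-hand side. Within the group, the methoxy oxygen stands on the ring carbon next to the one bonded to C4. The chlorine atom stands on a ring carbon with one ring atom between it and the carbon bonded to C4.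

For both members the reaction energy is taken between the separate, relaxed molecules of the two sides, right-hand side less left-hand side; the same structures, those optimised in the gas phase, are used in both media; lower means further towards the negative; at 1.0 kcal/mol or less apart, two reaction energies are too close to call; the level B3LYP-D3(BJ)/def2-SVP and electronic energy are common to the four reaction energies. In the gas phase the reaction energy of the 2-methoxyphenyl member is 12.2 kcal/mol and that of the 3-chlorophenyl member 11.0 kcal/mol; the two differ by 1.2 kcal/mol, with the 3-chlorophenyl member the lower. The 2-methoxyphenyl member's reaction energy in a conductor-like polarizable continuum model of acetonitrile amounts to 13.0 kcal/mol, the 3-chlorophenyl member's to 11.0 kcal/mol, so that the 3-chlorophenyl member lies 2.0 kcal/mol lower. Subtracting the 2-methoxyphenyl member's reaction energy from the 3-chlorophenyl member's gives the energy of a formal exchange: the 3-chlorophenyl member's reaction forwards, the 2-methoxyphenyl member's backwards. As the medium changes, the 2-methoxyphenyl member's reaction energy shifts by +0.8 kcal/mol, the 3-chlorophenyl member's by 0.0 kcal/mol; the difference between the two changes by 0.8 kcal/mol, from -1.2 kcal/mol to -2.0 kcal/mol. In this class, where 80 pairs of 76 reactions are counted, 0.9 kcal/mol is the median size of a difference's change, 0.8 kcal/mol that of a reaction energy's shift; in eight pairs out of ten the change is 1.9 kcal/mol or less; a lower member is named in the gas phase in 46 pairs; in the conductor-like model of acetonitrile that member stays lower in 37, gives way in none, and the call is too close in 9; the pairs counted for the class include this pair. If a pair is a new one of this class, carry the difference in the gas phase over unchanged; eight times out of ten the difference in the conductor-like model of acetonitrile lies within 1.9 kcal/mol of that; the lower member stays the lower in 37 of 46 pairs that can be ranked; single reaction energies are shifted no more than differences in this class: 0.8 kcal/mol against 0.9 kcal/mol in the median; the accuracy of the continuum model is not what these counts test. This pair: a change of 0.8 kcal/mol in the difference, within the 1.9 kcal/mol that covers eight pairs in ten; and the 3-chlorophenyl member keeps the lower reaction energy from the gas phase to the conductor-like model of acetonitrile.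

How often such an estimate holds was counted on some computed cases of the class; for further cases it may hold less often.

A basis as small as def2-SVP describes oxidised sulfur poorly. On the same geometries the more reliable ωB97M-V/def2-TZVP gives gas-phase reaction energies of +20.0 kcal/mol for the 2-methoxyphenyl member and +17.7 kcal/mol for the 3-chlorophenyl member.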